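The forecaster thought first of a methyl group that would have to change partners inside a small ring. The reactant is `C#C[C:9](=O)[CH2:3][CH:7](C)[CH3:4]`, and the products are `C[CH:7]=[CH2:3]` and `C#C[C:9](=O)[CH3:4]`. Read off the drawn structures, C4 is a methyl carbon on the methine carbon C7, C3 is the methylene carbon next to it, and C9 is the carbonyl carbon, which also bears the ethynyl group. Between reactant and products C7-C4 breaks, C3-C9 breaks and C4-C9 forms. C7-C3 rises to a double bond in the alkene product. The four reacting atoms form a ring of four atoms at the transition state.

The forecaster reasoned that a migrating methyl group has neither a lone pair nor a pi system to keep it bonded to both of its partners at once. It would therefore be attached only weakly to C7 and to C9 at the transition state. The forecaster expected both partial bonds to the methyl carbon to be long and almost equal, and it expected the forming one to be slightly the longer of the two. Some help was expected from the carbonyl carbon, which the forecaster pictured as able to accept the incoming methyl group. The forecaster thought that the conjugated groups on C9 and the secondary carbon C7 would ease the step a little as well. Even so, the forecaster judged that a methyl shift through so small a ring should cost a great deal, and that it should cost more than a hydrogen transfer of the same topology. As for the look of the transition state, the forecaster expected a central one.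

Bond orders (Wiberg, IAO basis) and IAO charges are ours, at B3LYP-D3(BJ)/def2-SVP on the geometries of the RGD1 data set. The saddle point and the energies are that set's own: electronic energies at B3LYP-D3/TZVP in the gas phase, each side as the set optimised it, each molecule on its own. The set assigned the saddle point to this reaction with a trained classifier, and it reports no path followed from it at a DFT level.

The geometry of the ring comes before the energies. For the new bond to the carbonyl carbon, the optimised saddle point has C4-C9 at 1.93 Å at the transition state. On this length, the forecast of 2.15 Å for C4-C9 came out 0.22 Å too long. The bond that the methyl carbon gives up appears as C7-C4 at 2.34 Å. The forecast of 2.05 Å for C7-C4 came out 0.29 Å too short. The two lengths can be set side by side: C4-C9 at the transition state, 1.93 Å, is shorter than C7-C4, 2.34 Å. The third bond of the ring that changes as drawn is found as C3-C9 at 1.68 Å at the transition state.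

The bond orders describe the same picture in another currency. On the shares of change: C4-C9 stands at 54% of its change in bond order, and C7-C4 stands at 75% of its change in bond order. For the bond between the carbonyl carbon and the methylene carbon, C3-C9 stands at 28% of its change in bond order. Two statements of relative progress are available from these shares: C4-C9 is further along than C3-C9 at the transition state, and at the transition state, C7-C4 is further along than C3-C9. The future alkene bond appears as C7-C3 with a bond order of 1.19 at the transition state. As a measure of how evenly the changes are spread, the analysis yields a synchronicity of 0.77 at the transition state. In the mean, the three forming and breaking bonds have made 53% of their change in bond order on average at the transition state. Regarding the position of the saddle point, the blind forecast that the transition state would be central holds: the saddle point is central.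

The energies remain. For the fragmentation as a whole the data set has a reaction energy that comes to 21.7 kcal/mol. The back reaction, in which the alkene and the methyl ketone recombine, faces a 71.7 kcal/mol reverse barrier above the separate products. In the forward direction the calculation gives a barrier above the reactant that comes to 93.3 kcal/mol. Against that value, the blind forecast of 72.0 kcal/mol for the barrier came out 21.3 kcal/mol too low.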